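Start with what sits on and next to the reacting atoms in `O=[C:3]=[CH:7]Cl.Fc1ccc([CH:1]=[O:4])cc1>>O=[C:3]1[C@@H:7](Cl)[C@H:1](c2ccc(F)cc2)[O:4]1`. On the left, C7 carries a chlorine and a hydrogen, and its neighbour C3 carries the ketene oxygen. On the right, C1 carries a hydrogen and a para-fluorophenyl ring, and O4 is the aldehyde oxygen, bonded to C1 alone. The step drawn here, read from left to right, is a [2+2] cycloaddition of a ketene with a carbonyl compound to a beta-lactone.

What are the two molecules? The left one is chloroketene. Its carbon C3 stands between two double bonds, one to its own oxygen and one to C7. The right one is para-fluorobenzaldehyde: a benzene ring with the aldehyde group on one ring carbon and a fluorine on the ring carbon opposite, and C1 is the carbon of the aldehyde group.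

Which bonds change? Two bonds form. The new bond C7-C1 joins the ketene carbon that bears the chlorine to the aldehyde carbon, and the new bond C3-O4 joins the ketene carbon that bears the oxygen to the aldehyde oxygen. C7-C3 drops to a single bond, and C1-O4 drops to a single bond. And what stays as drawn? The double bond from C3 to its own oxygen, the bond from C7 to chlorine, the bond from C1 to the aromatic ring, and the fluorine on that ring all stand on both sides of the arrow.

What is new in the product? You now have a four-membered lactone ring of C3, C7, C1 and O4. C3 is its carbonyl carbon, C7 bears the chlorine and C1 bears the para-fluorophenyl ring, and C7 and C1 are both drawn as stereocentres.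

Both barriers are electronic energies in the gas phase, counted from the separated molecules, on geometries from B3LYP-D3(BJ)/def2-SVP. 0.0 kcal/mol: by so much this step's barrier moves from M06-2X/def2-TZVP, 15.3 kcal/mol, to ωB97M-V/def2-TZVP, 15.3 kcal/mol. Its class, 357 steps computed alike, has a median of -0.9 kcal/mol for that change, with eight of ten from -1.3 kcal/mol to 0.0 kcal/mol: this step lies at the upper edge of that span. A next step of this class computed alike: its barrier at M06-2X/def2-TZVP plus the class's median, give or take 0.9 kcal/mol, is what to expect at ωB97M-V/def2-TZVP: it held in eight of ten or more of these steps. For this step too the sum came within the allowance: 14.4 kcal/mol, 0.9 kcal/mol from its barrier at ωB97M-V/def2-TZVP.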